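What sits at the reacting atoms can be read straight off the drawing: `CC[C:7](CC)([CH2:9]C(C)=O)[S@:5](C)=[O:6]>>CC[C:7](CC)=[CH:9]C(C)=O.C[S:5][OH:6]`. The step drawn here, read from left to right, is a sulfoxide syn elimination.

C7 carries two ethyl groups and is bonded to the sulfur S5 and to C9. S5 bears a methyl group and O6, drawn with a double bond to sulfur, and it is the stereocentre of the reactant. C9 is a methylene carbon between C7 and an acetyl group, and H9 is one of its two hydrogens. The reactant is at once a ketone and a sulfoxide. One molecule gives two. H9 passes from C9 to O6: the H9-C9 bond breaks and the H9-O6 bond forms. The C7-S5 bond breaks in the same step, and C9-C7 rises to a double bond. One product is an unsaturated ketone, with the acetyl group on C9 of that double bond. The other is a small fragment in which S5 keeps its methyl group and has a single bond to O6, which now holds the former H9. The calculation has the transition state s-cis: the oxygen of the carbonyl group on C9 lies on the same side of its bond to C9 as the forming double bond C9-C7.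

All barriers rest on electronic energies from B3LYP-D3(BJ)/def2-SVP; every structure stays as optimised in the gas phase; a solvent model changes the energy alone; each barrier stands above the reactant at its lowest located minimum. For this step a barrier of 14.1 kcal/mol in the gas phase stands beside one of 15.7 kcal/mol in a conductor-like polarizable continuum model of acetonitrile: a change of +1.6 kcal/mol. Taking the 106 counted steps of the class together, the shift of the barrier has +2.0 kcal/mol as its median and +0.8 kcal/mol to +3.0 kcal/mol as the span of eight in ten; this step belongs to those counted and lies within that span. Turning to a further step of this class, the estimate of the barrier in the conductor-like model of acetonitrile is the value in the gas phase plus 2.0 kcal/mol; that estimate has a margin of 1.2 kcal/mol, the farthest that the span runs from its median; no error of a continuum model is in that margin, only the spread of the shift; the margin of this class is larger than half of its median shift (1.2 kcal/mol against 2.0 kcal/mol): in eight of ten counted steps the barrier shifts the same way, by +0.8 kcal/mol at one end and +3.0 kcal/mol at the other. For the step at hand, 14.1 kcal/mol plus 2.0 kcal/mol gives 16.1 kcal/mol; the calculation in the conductor-like model of acetonitrile gives 15.7 kcal/mol; the two lie 0.4 kcal/mol apart, inside the margin; without the 2.0 kcal/mol of the rule the gap is 1.6 kcal/mol. On the same geometries the more reliable ωB97M-V/def2-TZVP gives this step a gas-phase barrier of 23.3 kcal/mol.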